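In the drawn reaction `C=[CH:7][C:8](C)(C)[CH:1]=[O:9].[OH2:2]>>C=[CH:7][CH:1]([OH:9])[C:8](C)(C)[OH:2]`, C8 is a quaternary carbon bearing two methyl groups, a vinyl group through C7 and a formyl group through C1. In this step, as in every member of its class, a carbon-carbon bond forms, a carbon-oxygen bond forms, a hydrogen-oxygen bond forms, a carbon-carbon bond breaks, a hydrogen-oxygen bond breaks and a carbon-oxygen double bond becomes a single bond; the members are steps that start from two molecules, all from a public data set and recomputed here. For the class it counts which bonds change and which of them share an atom, nothing else in the molecules; no member has more than 10 non-hydrogen atoms. One reactant is an aldehyde: its carbonyl carbon C1 carries one hydrogen and the double bond to O9, and its alkene carbon C7 carries one hydrogen and a double bond to a methylene end. The other reactant is water, in which O2 bears H2 and a second hydrogen. On the carbon skeleton, the C8-C7 bond breaks and the C1-C7 bond forms. On the water, the O2-H2 bond breaks, while the C8-O2 and O9-H2 bonds form. The C1-O9 bond drops to a single bond. At the saddle point the reacting atoms form a ring of six atoms. The product is a diol with a vinyl group on C1. Its new bonds leave C1 bearing one hydrogen, the hydroxyl group of O9, C7 and C8, and leave C8 as a tertiary alcohol carbon, with the hydroxyl group of O2 beside its two methyl groups. C1 has four different substituents, and the drawing gives it no configuration. On geometries from B3LYP-D3(BJ)/def2-SVP throughout: electronic energies in the gas phase, with barriers from the separated molecules. 55.9 kcal/mol at M06-2X/def2-TZVP, 55.6 kcal/mol at ωB97M-V/def2-TZVP: this step's barrier moves by -0.3 kcal/mol between the two. That move has a median of -0.2 kcal/mol in its class (33 steps computed alike) and runs from -0.8 kcal/mol to +0.6 kcal/mol in eight of ten: this step lies inside that span. -0.2 kcal/mol: so small is the class's median move between M06-2X/def2-TZVP and ωB97M-V/def2-TZVP; for a next step of this class computed alike the allowance is what matters, 0.8 kcal/mol around the barrier at M06-2X/def2-TZVP with the median added; eight of ten or more of the counted steps lay inside. This step's own barriers, 55.9 kcal/mol at M06-2X/def2-TZVP and 55.6 kcal/mol at ωB97M-V/def2-TZVP, differ by 0.3 kcal/mol; with the median added the sum reads 55.7 kcal/mol and misses by 0.1 kcal/mol: within the allowance. This step is itself among the 33 steps counted.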